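In the step `C[Si:1](C)(C)[O:5]/[CH:7]=[CH:8]\[CH:9]=[N:2]\c1ccoc1>>C[Si:1](C)(C)[N:2](c1ccoc1)/[CH:9]=[CH:8]\[CH:7]=[O:5]`, a trimethylsilyl group sits on O5 at one end of an open chain and a furan ring sits on N2 at the other end. That ring has five ring atoms, one of them oxygen. N2 is bonded to a ring carbon that has no bond to the ring oxygen. Between the two ends lie three carbons, C7, C8 and C9, each bearing one hydrogen. Reading along the chain of the reactant, O5 is bonded to C7 by a single bond, a double bond joins C7 to C8, a single bond joins C8 to C9, and a double bond joins C9 to N2. The reactant therefore carries an imine at one end and a silylated oxygen on a carbon-carbon double bond at the other. As drawn, O5 and C9 stand on the same side of the double bond between C7 and C8. On the product side, Si1 is bonded to N2, which carries three groups: the furan ring, C9 and the trimethylsilyl group. O5 has lost its silicon and is bonded to C7 alone, as the oxygen of an aldehyde end. The three methyl groups stay on Si1 throughout, and the furan ring keeps all its bonds. The five chain atoms from O5 to N2 stay linked in the same sequence, so reactant and product are isomers, and one molecule gives one molecule with no partner. The double bonds have moved along the chain: one joins C8 and C9 in the product, and another joins C7 and O5. What remains to ask is how high the saddle point between these two structures stands.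

No structure was relaxed in a solvent: each number there rests on single points at the gas-phase geometries and is set against the gas phase; energies are electronic, at B3LYP-D3(BJ)/def2-SVP, the barrier counted from the minimum at the reactant end of the path; 0.5 kcal/mol or less counts as about the same. The calculation finds a barrier of 12.3 kcal/mol in the gas phase for this transfer of the silyl group. In acetonitrile the conductor-like model lowers the barrier by 0.3 kcal/mol and SMD lowers it by 0.6 kcal/mol: the first counts as about the same as in the gas phase. In toluene the conductor-like model lowers the barrier by 0.1 kcal/mol and SMD lowers it by 0.4 kcal/mol: both count as about the same as in the gas phase. In the conductor-like model the barrier comes out about the same in acetonitrile and in toluene: 0.2 kcal/mol apart. The charges are IAO charges. The labelled atoms are Si1, O5, N2, C7, C8 and C9 of the chain: N2-Si1 forms, O5-Si1 breaks, C9-C8 and C7-O5 each rise to a double bond, and N2-C9 and C8-C7 each drop to a single bond. Signs aside, the labelled atoms bear about as much charge at the transition state as at the reactant end of the path. In every 100 steps computed alike whose labelled atoms bear about as much charge, signs aside, at the transition state, acetonitrile in the conductor-like model lowers the barrier in 51, raises it in 16 and leaves it about the same in 33: this step belongs to the 33 with about the same barrier; in SMD acetonitrile lowers this step's barrier.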